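The drawn reaction `C[N:7]=[N+:3]=[N-:5].CCC(=O)/[CH:9]=[CH:8]\C>>CCC(=O)[C@@H:9]1[N:5]=[N:3][N:7](C)[C@@H:8]1C` joins methyl azide to a cis alkene. On the azide, N7 carries the methyl group, N3 stands in the middle and N5 is the other end. On the alkene, C8 carries a methyl group and C9 carries the propanoyl group through its carbonyl carbon. The second reaction, `C[N:7]=[N+:3]=[N-:5].CCC/[CH:9]=[CH:8]\C>>CCC[C@@H:9]1[N:5]=[N:3][N:7](C)[C@@H:8]1C`, has a propyl chain on C9 and is otherwise identical. The one change sits directly on a reacting atom: C9 receives the new bond from N5, while C8 receives the new bond from N7. In the product a ring of five atoms has closed, and C8-C9 and N3-N7 each drop to a single bond.

From these structures one would expect the conjugated carbonyl group to lower the energy of the alkene's empty orbital. The forecaster reasoned that this should strengthen the interaction of the azide's filled orbital with that empty one. A plain propyl chain was thought to offer nothing of the kind. The forecaster expected the propanoyl member to have the lower barrier and guessed a size for the gap between the two.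

The level is ωB97M-V/def2-TZVP//B3LYP-D3(BJ)/def2-SVP in the gas phase, the energies are given in electronic energy and a barrier is counted from the separated molecules, unless something else is named. The blind forecast that the propanoyl member would have the lower barrier holds: the barrier in electronic energy above the separated molecules at ωB97M-V/def2-TZVP//B3LYP-D3(BJ)/def2-SVP in the gas phase for the propyl member, 20.5 kcal/mol, is higher than that for the propanoyl member, 15.9 kcal/mol. As to the size of the gap, the blind forecast of 4.0 kcal/mol for the gap by which the propanoyl member would lie below the other, both barriers taken in electronic energy above the separated molecules at ωB97M-V/def2-TZVP//B3LYP-D3(BJ)/def2-SVP in the gas phase, came out 0.6 kcal/mol too small, which counts as a hit. In the calculation, the barrier in electronic energy above the separated molecules at ωB97M-V/def2-TZVP//B3LYP-D3(BJ)/def2-SVP in the gas phase of the propyl member lies 4.6 kcal/mol above that of the propanoyl member. For comparison, the barrier in electronic energy above the separated molecules at B3LYP-D3(BJ)/def2-SVP in the gas phase for the propanoyl member, 10.3 kcal/mol, is lower than that for the propyl member, 14.5 kcal/mol.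

In each member the reacting atoms form a ring of five atoms at the transition state. In the propanoyl member that transition state is s-cis: the carbonyl oxygen stands on the same side of its bond to C9 as the double bond C8-C9. The bond orders are of Wiberg's kind, in the IAO basis and the charges are IAO charges, at B3LYP-D3(BJ)/def2-SVP. The transition state is early in both members. The varied group stands on C9, and the bond to ask about next is the one that closes there. At C9, the share of its change in bond order that N5-C9 has made at the transition state of the propanoyl member, 32%, and that at the transition state of the propyl member, 36%, are about the same. The other new bond closes at C8, where the methyl group is the same in both members. There, the share of its change in bond order that N7-C8 has made at the transition state of the propyl member, 32%, is smaller than that at the transition state of the propanoyl member, 39%. For the end of the step, the reaction energy in electronic energy between the separate, relaxed molecules of the two sides at ωB97M-V/def2-TZVP//B3LYP-D3(BJ)/def2-SVP in the gas phase for the propyl member, -32.7 kcal/mol, is lower than that for the propanoyl member, -31.0 kcal/mol.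

The charges on the reacting atoms remain, taken one atom at a time, starting from the varied carbon. At the carbon that bears the change, the charge on C9 at the transition state of the propyl member, -0.14 e, is more positive than that at the transition state of the propanoyl member, -0.23 e. Its bonding partner N5 comes next: the charge on N5 at the transition state of the propanoyl member, -0.16 e, is more positive than that at the transition state of the propyl member, -0.19 e. At the other end of the azide, the charge on N7 at the transition state of the propyl member, -0.21 e, is more negative than that at the transition state of the propanoyl member, -0.18 e. On the alkene carbon that bears the methyl group, the charge on C8 at the transition state of the propanoyl member, -0.04 e, is more positive than that at the transition state of the propyl member, -0.09 e. Does the charge on C8 go along with the barrier in this pair? In this pair the lower barrier in electronic energy above the separated molecules at ωB97M-V/def2-TZVP//B3LYP-D3(BJ)/def2-SVP in the gas phase goes with the less negative charge on C8 at the transition state.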